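How high is the barrier of this step, and how far does that number depend on the level of theory?

Start with the groups on the reacting atoms in the step as drawn, `Fc1c(F)c(F)c([C:1]([CH2:9][O:2][CH:7]=[CH2:5])=[CH2:6])c(F)c1F>>Fc1c(F)c(F)c([C:1](=[CH2:9])[CH2:6][CH2:5][CH:7]=[O:2])c(F)c1F`. C1 carries the pentafluorophenyl ring and two further carbons: the methylene end C6, joined to it by a double bond, and the methylene carbon C9, which is bonded to the ether oxygen O2. O2 is also bonded to C7, and C7 is joined by a double bond to the methylene end C5. The five fluorines all stand on the benzene ring, one atom away from C1 or further.

Now compare the two sides. C5-C6 forms, a new carbon-carbon bond between the two methylene ends. O2-C9 breaks. C7-O2 rises to a double bond, so C7 ends up as an aldehyde carbon. C9-C1 rises to a double bond, and C9 becomes the new methylene end on C1. C5-C7 and C1-C6 each drop to a single bond.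

The step drawn here, read from left to right, is a Claisen-type [3,3]-sigmatropic rearrangement of an allyl vinyl or allyl aryl ether, sulfide or amine.

The calculation located the saddle point and the minima on both sides at B3LYP-D3(BJ)/def2-SVP in gas phase. At that saddle point the reacting atoms form a ring of six atoms, and its shape is a chair. Every other level named here is a single point on these same structures. Two questions stand open. How high is the barrier at each level? And how far does each value lie from the one at the geometry's own level?

Unless something else is named, an energy here is an electronic energy at B3LYP-D3(BJ)/def2-SVP in the gas phase and a barrier is counted from the reactant at its lowest located minimum. The geometry's own level gives a barrier of 28.1 kcal/mol in electronic energy above the reactant at its lowest located minimum at B3LYP-D3(BJ)/def2-SVP in the gas phase. The first single point brings a barrier of 28.5 kcal/mol in electronic energy above the reactant at its lowest located minimum at B3LYP/6-31G(d)//B3LYP-D3(BJ)/def2-SVP in the gas phase. A second single point, on the same basis set, comes to a barrier of 25.7 kcal/mol in electronic energy above the reactant at its lowest located minimum at B3LYP-D3(BJ)/6-31G(d)//B3LYP-D3(BJ)/def2-SVP in the gas phase. Back on the basis set of the geometry's own level, a different functional gives a barrier of 29.8 kcal/mol in electronic energy above the reactant at its lowest located minimum at PBE0-D3(BJ)/def2-SVP//B3LYP-D3(BJ)/def2-SVP in the gas phase. The final level, with another functional and another basis set, yields a barrier of 33.1 kcal/mol in electronic energy above the reactant at its lowest located minimum at ωB97X-D/def2-TZVP//B3LYP-D3(BJ)/def2-SVP in the gas phase.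

Now the overall step, in the same order of levels. The geometry's own level has a reaction energy that comes to -18.5 kcal/mol in electronic energy between the reactant and the product, each at its lowest located minimum at B3LYP-D3(BJ)/def2-SVP in the gas phase. The first single point gives a reaction energy that comes to -16.5 kcal/mol in electronic energy between the reactant and the product, each at its lowest located minimum at B3LYP/6-31G(d)//B3LYP-D3(BJ)/def2-SVP in the gas phase. Next stands a reaction energy that comes to -19.1 kcal/mol in electronic energy between the reactant and the product, each at its lowest located minimum at B3LYP-D3(BJ)/6-31G(d)//B3LYP-D3(BJ)/def2-SVP in the gas phase. The calculation then has a reaction energy that comes to -19.7 kcal/mol in electronic energy between the reactant and the product, each at its lowest located minimum at PBE0-D3(BJ)/def2-SVP//B3LYP-D3(BJ)/def2-SVP in the gas phase. The series closes with a reaction energy that comes to -19.5 kcal/mol in electronic energy between the reactant and the product, each at its lowest located minimum at ωB97X-D/def2-TZVP//B3LYP-D3(BJ)/def2-SVP in the gas phase.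

That leaves the second question, and each single point can now be set against the geometry's own level. For the first of them, going from B3LYP-D3(BJ)/def2-SVP to B3LYP/6-31G(d)//B3LYP-D3(BJ)/def2-SVP, in electronic energy in the gas phase, moves the barrier, counted from the reactant at its lowest located minimum, by 0.4 kcal/mol: the two values count as about the same. On the same basis set, going from B3LYP-D3(BJ)/def2-SVP to B3LYP-D3(BJ)/6-31G(d)//B3LYP-D3(BJ)/def2-SVP, in electronic energy in the gas phase, lowers the barrier, counted from the reactant at its lowest located minimum, by 2.4 kcal/mol. With the different functional, going from B3LYP-D3(BJ)/def2-SVP to PBE0-D3(BJ)/def2-SVP//B3LYP-D3(BJ)/def2-SVP, in electronic energy in the gas phase, raises the barrier, counted from the reactant at its lowest located minimum, by 1.7 kcal/mol. And for the final level, going from B3LYP-D3(BJ)/def2-SVP to ωB97X-D/def2-TZVP//B3LYP-D3(BJ)/def2-SVP, in electronic energy in the gas phase, raises the barrier, counted from the reactant at its lowest located minimum, by 5.0 kcal/mol.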